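At the reactant end of the path, before any bond has started to change, there are two separate molecules, and each is a ketene: a carbon doubly bonded to a second carbon, which is doubly bonded to oxygen. The step as drawn is `CC[C:6](C)=[C:7]=O.O=[C:4]=[CH:2]Br>>CC[C@@:6]1(C)[C:7](=O)[C@@H:2](Br)[C:4]1=O`. As drawn, from left to right, this step is a [2+2] cycloaddition of two ketenes to a cyclobutane-1,3-dione.

What does the ketene `CC[C:6](C)=[C:7]=O` carry at its reacting atoms? C6, its outer carbon, bears an ethyl group and a methyl group and has no hydrogen. C7, its central carbon, is bonded to C6 and to the oxygen and bears no other group.

What does the ketene `O=[C:4]=[CH:2]Br` carry? C2, its outer carbon, bears one bromine and one hydrogen. C4, its central carbon, is bonded to C2 and to the oxygen, and again bears no other group. So the two outer carbons differ: one holds two alkyl groups, the other a halogen and a hydrogen.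

Which atoms are joined? Two bonds form. C6-C4 forms between the outer carbon of the alkyl ketene and the central carbon of the bromo ketene. C7-C2 forms between the central carbon of the alkyl ketene and the outer carbon of the bromo ketene. Each molecule thus offers one outer and one central carbon, and the pairing is crossed: outer goes to central in both new bonds.

What becomes of the old double bonds between carbons? Neither of them breaks. C6-C7 drops to a single bond, and C2-C4 drops to a single bond. The oxygens stay where they are, on C7 and on C4, and both of these carbons end as carbonyl carbons.

What stands at the product end? The product is `CC[C@@:6]1(C)[C:7](=O)[C@@H:2](Br)[C:4]1=O`, a ring of four carbons, running C6, C7, C2, C4 and back to C6. C6 is now bonded to four carbons: those of the ethyl group and the methyl group, plus C7 and C4. C2 keeps its bromine and its hydrogen and is bonded to C7 and C4 as well. The two carbonyl carbons, C7 and C4, are bonded to each other through neither a direct bond nor an oxygen; C6 and C2 stand between them.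

How far a bond has come means the share that it has made of its change in Wiberg bond order between the path's two ends; energies are electronic, at B3LYP-D3(BJ)/def2-SVP, in the gas phase, counted from the complex of the two partners. 11.9 kcal/mol is the barrier, -27.1 kcal/mol the reaction energy. The saddle point has C6-C4 at 1.74 Å (bond order 0.63) and C7-C2 at 2.64 Å (bond order 0.11). There the two forming bonds have come 40% of their way on the mean; in its class, 68 steps computed alike, the median is 39% and eight of ten lie between 29% and 47%: this step lies inside that span. Of these steps the half with a reaction energy of -27.8 kcal/mol or under has its saddle points at a median of 33%, the other half at 43%: in this class the bonds have come less far at the saddle points of the more downhill steps; this step is of the less downhill half. The 87 classes computed alike, cut in three by their median reaction energies: in the most downhill third (-107.9 kcal/mol to -31.5 kcal/mol) the classes' saddle points lie at a median of 27%, in the middle third at 39%, in the third at the uphill end (-9.5 kcal/mol to +39.7 kcal/mol) at 51%; this step's class, at -27.8 kcal/mol, is of the middle third; for related steps textbooks know this direction, the more downhill the earlier the saddle point, as the Hammond postulate. Over the steps of this step's class the bond in C6-C4's place is the further along at the saddle point in 99 of every 100, the one in C7-C2's place in 1; in 0 the two are level or no call can be made; in this step C6-C4 is the further along.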